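The forecaster thought at once of two events packed into a single step. Both can be read off the drawn structures. In the reactant `N[C:2](C[CH:1]([NH2:7])[CH2:3]O)=[O:4]` the hydroxymethyl carbon C3 is attached to C1, the carbon that also carries the amine nitrogen N7. A methylene group separates C1 from the amide carbon C2, which is doubly bonded to O4. In the product `[H]/[N:7]=[CH:1]/C[C:2](N)([OH:4])[CH2:3]O` the hydroxymethyl group stands on C2, the former H7 stands on O4, C2-O4 has dropped to a single bond, and C1 is joined to N7 by a double bond. Hence C1-C3 breaks and C3-C2 forms, while N7-H7 breaks and O4-H7 forms.

The forecaster reasoned that the hydrogen transfer would be the comfortable part of the step, because it could run through a cyclic arrangement that includes the methylene carbon. The carbon migration was expected to be the costly part. The forecaster pictured a saturated alkyl group moving between two carbons that are not bonded to each other, and it reasoned that both carbon-carbon bonds would be long and weak at the saddle point. The forecaster argued that the amide carbon would have to give up its stabilisation and pyramidalise on the way. In the forecaster's view the substituents would offer little help, since the migrating carbon was taken for a plain primary one (mistakenly, as this primary carbon bears a hydroxyl group) and no charged fragment would support the partial bonds. A very high barrier was therefore expected. The forecaster assumed further that trading the amide for an imine and a saturated carbinolamine would cost energy, so the transition state should lie late on the path. The forecaster inferred that the proton should then be past the midpoint of its transfer, with the old bond to nitrogen expected to be clearly stretched and the new bond to oxygen expected to be already contracted.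

Now the calculation, beginning with the geometry. At the saddle point the reacting atoms form a ring of six atoms. For the migrating carbon the optimised structure has C1-C3 at 2.49 Å at the transition state and C3-C2 at 2.08 Å. The proton comes next. Its bond to nitrogen starts as N7-H7 at 1.02 Å at the reactant end of the path, and the saddle point shows N7-H7 at 1.06 Å at the transition state. The forecast of 1.35 Å for N7-H7 came out 0.29 Å too long. On the oxygen side the computed structure has O4-H7 at 1.66 Å. For this contact, the forecast of 1.20 Å for O4-H7 came out 0.46 Å too short.

How far each bond has come is a matter of bond orders, and here the charges are IAO charges and the bond orders are of Wiberg's kind, in the IAO basis. For the carbon skeleton, C1-C3 has made 82% of its change in bond order at the transition state, and C3-C2 has made 51% of its change in bond order. For the proton, N7-H7 has made 21% of its change in bond order, and O4-H7 has made 19% of its change in bond order. As for the sequence, along the path N7-H7 lags behind C1-C3, and along the path N7-H7 and O4-H7 change together. On average the four forming and breaking bonds stand at 43% of their change in bond order at the transition state. On the place of the saddle point, the blind forecast that the transition state would be late does not hold: the saddle point is central.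

What remains is the height of the climb. A convention applies: unless something else is named, an energy here is an electronic energy at B3LYP-D3(BJ)/def2-SVP in the gas phase, and a barrier is counted from the minimum at the reactant end of the path. The step has a reaction energy in electronic energy between the minima at the two ends of the path at B3LYP-D3(BJ)/def2-SVP in the gas phase that comes to 27.9 kcal/mol. The calculation finds a 74.2 kcal/mol barrier in electronic energy above the minimum at the reactant end of the path at B3LYP-D3(BJ)/def2-SVP in the gas phase. The blind forecast of 75.0 kcal/mol for the barrier in electronic energy above the minimum at the reactant end of the path at B3LYP-D3(BJ)/def2-SVP in the gas phase came out 0.8 kcal/mol too high, which counts as a hit.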